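`C[SiH2:7][CH2:5]/[CH:2]=[CH:1]/c1ccc(F)cc1>>C[SiH2:7][C@H:1](c1ccc(F)cc1)[CH:2]=[CH2:5]`

`CC/[CH:1]=[CH:2]/[CH2:5][SiH2:7]C>>CC[C@@H:1]([CH:2]=[CH2:5])[SiH2:7]C`

Each of the two reactions drawn here, read from left to right, is a 1,3-silyl shift of an allylsilane.

Both reactions share one reacting core. In each reactant, a silicon atom, Si7, carries one methyl group and two hydrogens and is bonded to the methylene carbon C5. C5 is bonded to C2, and a double bond joins C2 to C1. In both the 4-fluorophenyl member and the ethyl member, the Si7-C1 bond forms and the Si7-C5 bond breaks. C5-C2 rises to a double bond, and C2-C1 drops to a single bond. The methyl group and the two hydrogens stay bonded to Si7 throughout. The one group that is changed stands on C1, an atom that gains a bond. In the 4-fluorophenyl member, C1 carries a benzene ring with fluorine at the ring position opposite the link to C1. In the ethyl member, C1 carries a two-carbon chain. The changed group is therefore attached directly to a reacting atom. In each product, C1 bears one hydrogen, the silicon group, the changed group and C2, and the chain ends in a double bond to the methylene carbon C5, which has no bond to silicon. C1 is a stereocentre in each product, drawn as a single configuration.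

Both members' barriers are counted from the reactant at its lowest located minimum; two barriers that lie 1.0 kcal/mol or less apart count as too close to call; every barrier below is an electronic energy at B3LYP-D3(BJ)/def2-SVP; the energies in both media rest on the geometries optimised in the gas phase.

In the gas phase the barrier is 47.9 kcal/mol for the 4-fluorophenyl member and 50.3 kcal/mol for the ethyl member; the 4-fluorophenyl member's is the lower by 2.4 kcal/mol.

In a conductor-like polarizable continuum model of toluene, the 4-fluorophenyl member has a barrier of 47.3 kcal/mol and the ethyl member one of 50.0 kcal/mol; between the two lies a gap of 2.7 kcal/mol, the 4-fluorophenyl member being the lower.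

Between the gas phase and the conductor-like model of toluene the two barriers move by -0.6 kcal/mol (the 4-fluorophenyl member) and -0.3 kcal/mol (the ethyl member); the gap between the two, counted as the ethyl member's barrier less the 4-fluorophenyl member's, changes from +2.4 kcal/mol to +2.7 kcal/mol, by 0.3 kcal/mol.

Taking the counted pairs of the class together, 257 pairs of 198 reactions, the same change of medium moves a barrier by 0.6 kcal/mol in the median and a pair's gap by 0.2 kcal/mol, sizes without sign; eight of ten gaps move by 0.5 kcal/mol or less; the order that is called in the gas phase, in 166 pairs, stands in the conductor-like model of toluene in 162, is turned round in none and is too close to call in 4; this pair is among those counted.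

With a further pair of the class in view, take the gap in the gas phase as the estimate of the gap in the conductor-like model of toluene, usually to within 0.5 kcal/mol; a barrier by itself moves by 0.6 kcal/mol in the median, at least twice as far as a gap (0.2 kcal/mol); these numbers leave aside how near the continuum model comes to the truth.

This pair's own move of the gap, 0.3 kcal/mol, lies within the 0.5 kcal/mol that covers eight cases of ten; the order of the two holds, with the 4-fluorophenyl member the lower in the gas phase as in the conductor-like model of toluene.

How often such an estimate holds was counted on some computed cases of the class; for further cases it may hold less often.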